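`c1cc[n:5]cc1.C1CCC([CH2:6][Br:3])C1`

We have two bonds on the board: N5-C6 forms and C6-Br3 breaks, in `c1cc[n:5]cc1.C1CCC([CH2:6][Br:3])C1>>c1cc[n+:5]([CH2:6]C2CCCC2)cc1.[Br-:3]`. Let us read the drawing slowly, one partner at a time. On the left stands `c1cc[n:5]cc1`, a six-membered ring of five carbons and one nitrogen, N5, which carries no hydrogen and no formal charge. Next to it stands `[Br:3][CH2:6]C1CCCC1`, a five-membered ring of carbons with one methylene carbon, C6, attached to it, and C6 is bonded to Br3. On the right the six-membered ring is still there; N5 is bonded to its two ring carbons and to C6, and it bears a formal positive charge. Br3 stands alone as a bromide anion with a formal negative charge. Two neutral partners on the left, a pair of ions on the right. The five-membered ring appears unchanged on both sides, and C6 keeps its two hydrogens and its bond to that ring. C6 is the one atom that stands in both changing bonds: its partner is Br3 on the left and N5 on the right.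

As drawn, from left to right, this step is a Menshutkin-type alkylation of an azine or azole at nitrogen by an alkyl halide.

We want to follow those two bonds along the path, and two conventions come in here. The bond orders are of Wiberg's kind, in the IAO basis. Unless something else is named, barriers are counted from the complex of the two partners and given in electronic energy, in a conductor-like polarizable continuum model of acetonitrile, at B3LYP-D3(BJ)/ma-def2-SVP (with p functions on hydrogen); the geometries were optimised in that medium too.

Take N5-C6 and C6-Br3 as our two rulers, and read them at the reactant side of the stretch. 1% into the stretch of the path in which the bonds change, the electronic energy at B3LYP-D3(BJ)/ma-def2-SVP (with p functions on hydrogen) in a conductor-like polarizable continuum model of acetonitrile stands at 6.9 kcal/mol above the complex of the two partners; N5-C6 is 2.69 Å long (bond order 0.03), C6-Br3 is 2.09 Å long (0.87).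

Where does the transition state lie? The transition state comes at 44% of the stretch of the path in which the bonds change. How high does it stand? The calculation gives a barrier of 15.9 kcal/mol above the complex of the two partners, in electronic energy at B3LYP-D3(BJ)/ma-def2-SVP (with p functions on hydrogen) in a conductor-like polarizable continuum model of acetonitrile. Beside that barrier we put a barrier of 20.8 kcal/mol above the complex of the two partners, in electronic energy at ωB97M-V/def2-TZVP//B3LYP-D3(BJ)/ma-def2-SVP (with p functions on hydrogen) in a conductor-like polarizable continuum model of acetonitrile.

Is the transition state early, central or late? Early or late is judged here by the bond orders: on average the two forming and breaking bonds have come 41% of their way at the transition state (early under 40%, late over 60%), which makes it central; the place on the way, in per cent of the stretch, is a second measure. Which of the two bonds has come further there? C6-Br3 is further along than N5-C6 at the transition state. And do the two bonds change together or one after the other? Along the path C6-Br3 changes before N5-C6. At what place on the path does each bond reach the middle of its change? C6-Br3 has made half of its change by 42% of the stretch of the path in which the bonds change, and N5-C6 has made half of its change by 59% of that stretch.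

Now we look once more at N5-C6 and C6-Br3. 50% into the stretch of the path in which the bonds change, the electronic energy at B3LYP-D3(BJ)/ma-def2-SVP (with p functions on hydrogen) in a conductor-like polarizable continuum model of acetonitrile stands at 15.6 kcal/mol above the complex of the two partners; N5-C6 is 2.19 Å long (bond order 0.35), C6-Br3 is 2.61 Å long (0.37). At 50% of that stretch the path is not yet at its end: the energy there lies 40.7 kcal/mol above the minimum at the product end of the path. The path as a whole has a -25.1 kcal/mol reaction energy between the minima at the two ends of the path, in electronic energy at B3LYP-D3(BJ)/ma-def2-SVP (with p functions on hydrogen) in a conductor-like polarizable continuum model of acetonitrile.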